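`C[O:8][CH2:3]/[N:4]=[CH:1]\C=O`

The bond to make is C1-O8 and the bond to break is C3-O8, in `C[O:8][CH2:3]/[N:4]=[CH:1]\C=O>>C[O:8][CH:1](C=O)[N:4]=[CH2:3]`. A carbon-oxygen bond forms, a carbon-oxygen bond breaks, a carbon-nitrogen single bond becomes a double bond and a carbon-nitrogen double bond becomes a single bond: this step and the other members of its class, steps that start from one molecule, taken from a public data set and computed anew, share this pattern of bonds. Membership goes by the changing bonds and by which of them share an atom, not by what else the molecule bears; the largest member has 9 non-hydrogen atoms.

What is the starting molecule? It is an open chain, an imine with a formyl group on its carbon end. Reading along the chain, a methyl group sits on O8, O8 is joined to C3, and C3 is a methylene carbon with two hydrogens and a single bond to N4. N4 carries the double bond to C1, and C1 bears one hydrogen and the formyl group.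

What becomes of the two bonds at nitrogen? C1-N4 drops to a single bond, and C3-N4 rises to a double bond.

Which atoms make up the ring at the saddle point? There the reacting atoms C1, N4, C3 and O8 form a ring of four atoms, with the methyl group attached at O8 and the formyl group at C1.

What is new in the product? C1 now bears the methoxy group and holds four different partners: O8, N4, the formyl group and its hydrogen. C3 is now a methylene end with N4 as its one heavy neighbour. The product is again an imine, now with its double bond at the chain end.

In this class one molecule passes through the saddle point; its barriers here are measured from the minimum at the reactant end of the path, at B3LYP-D3(BJ)/def2-SVP, gas phase, on that level's own geometries and harmonic frequencies. The zero-point energy is the vibrational energy left at absolute zero; the saddle point's share less the starting point's is added to the electronic barrier. A correction of -2.6 kcal/mol leads from this step's barrier of 62.6 kcal/mol in electronic energy to 60.0 kcal/mol with zero-point energy. Among 66 steps of this class the correction runs from -2.8 kcal/mol to -1.3 kcal/mol in four cases of five, with -2.2 kcal/mol as its median; the step told here lies inside that range. An estimate for a further step of the class: its electronic barrier with 2.2 kcal/mol taken off, give or take 0.9 kcal/mol; at least four counted steps in five bear that out. The rule's answer for this step is 60.4 kcal/mol, the calculated barrier 60.0 kcal/mol; they part by 0.4 kcal/mol: inside the margin.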